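`C/[CH:1]=[CH:3]/[CH:5]=[CH:9]/Cl.Fc1cc(F)cc([CH:4]=[O:8])c1`

Let us start with what sits on the reacting atoms. C1 and C9 are the two ends of the diene `C/[CH:1]=[CH:3]/[CH:5]=[CH:9]/Cl`: C1 carries a methyl group and C9 carries a chlorine. The aldehyde `Fc1cc(F)cc([CH:4]=[O:8])c1` brings C4 and O8, with the 3,5-difluorophenyl group directly on C4. On the board the whole step reads `C/[CH:1]=[CH:3]/[CH:5]=[CH:9]/Cl.Fc1cc(F)cc([CH:4]=[O:8])c1>>C[C@H:1]1[CH:3]=[CH:5][C@@H:9](Cl)[C@@H:4](c2cc(F)cc(F)c2)[O:8]1`. C9-C4 and C1-O8 are the two new bonds, and a ring of six atoms closes. The other member swaps the 3,5-difluorophenyl group for a difluoromethyl group, in `O=CC(F)F`. The diene stays the same. So the change sits right on a reacting atom.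

What would one guess from the structures alone? The forecaster reasoned that the difluoromethyl group would pull electron density from the carbonyl through its single bonds alone. That should leave the empty orbital concentrated on C4 and O8. The forecaster thought the conjugated ring of the other member would spread that orbital over the ring. It expected that conjugation to be partly sacrificed as C4 pyramidalized. The forecaster concluded that the difluoromethyl member would have the lower barrier by a clear margin.

Unless the sentence names something else, read every energy as electronic energy at ωB97M-V/def2-TZVP on geometries from B3LYP-D3(BJ)/def2-SVP in the gas phase and every barrier as measured from the separated molecules. The blind forecast that the difluoromethyl member would have the lower barrier holds: the barrier in electronic energy above the separated molecules at ωB97M-V/def2-TZVP//B3LYP-D3(BJ)/def2-SVP in the gas phase for the difluoromethyl member, 19.2 kcal/mol, is lower than that for the 3,5-difluorophenyl member, 20.5 kcal/mol. On the size of the gap, the blind forecast of 3.0 kcal/mol for the gap by which the difluoromethyl member would lie below the other, both barriers taken in electronic energy above the separated molecules at ωB97M-V/def2-TZVP//B3LYP-D3(BJ)/def2-SVP in the gas phase, came out 1.7 kcal/mol too large, which counts as a hit. In the calculation, the barrier in electronic energy above the separated molecules at ωB97M-V/def2-TZVP//B3LYP-D3(BJ)/def2-SVP in the gas phase of the 3,5-difluorophenyl member lies 1.3 kcal/mol above that of the difluoromethyl member.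

Now we go to the transition states. The group we changed sits on C4. The next bond to ask about is C9-C4. Bond orders are Wiberg bond orders in the IAO basis, at B3LYP-D3(BJ)/def2-SVP. For this bond, the share of its change in bond order that C9-C4 has made at the transition state of the difluoromethyl member, 48%, and that at the transition state of the 3,5-difluorophenyl member, 46%, are about the same. Turning to C1-O8, the share of its change in bond order that C1-O8 has made at the transition state of the 3,5-difluorophenyl member, 44%, is larger than that at the transition state of the difluoromethyl member, 32%. Inside the 3,5-difluorophenyl member, C9-C4 and C1-O8 are about equally far along at the transition state of the 3,5-difluorophenyl member. We can also take the new bonds as a pair: the two forming bonds have made 45% of their change in bond order on average at the transition state of the 3,5-difluorophenyl member, and the two forming bonds have made 40% of their change in bond order on average at the transition state of the difluoromethyl member.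

How evenly do the two bonds change? The synchronicity at the transition state of the 3,5-difluorophenyl member, 0.98, is larger than that at the transition state of the difluoromethyl member, 0.79. As for the place on the path, the transition state is central in both members. Now the end of the step, where the ring stands closed: the reaction energy in electronic energy between the separate, relaxed molecules of the two sides at ωB97M-V/def2-TZVP//B3LYP-D3(BJ)/def2-SVP in the gas phase for the difluoromethyl member, -34.5 kcal/mol, is lower than that for the 3,5-difluorophenyl member, -26.3 kcal/mol.

Does the progress of C1-O8 at the transition state go along with the barrier here?

In this pair the lower barrier in electronic energy above the separated molecules at ωB97M-V/def2-TZVP//B3LYP-D3(BJ)/def2-SVP in the gas phase goes with the smaller share of its change in bond order that C1-O8 has made at the transition state.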